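Let us begin with what the forecaster could see, and what stayed hidden. It had the two drawn structures, `C=[C:8]([CH:2]=O)[C:9](O)=[O:3]` going to `C=[C:8]=[C:9](O)[O:3][CH:2]=O`, the list of bonds that change, the method and the medium. It had no energy, no length and no bond order from the calculation.

We can read the same drawing from the board. The formyl carbon C2 hangs on C8, and C8 also carries the acid carbon C9, whose carbonyl oxygen is O3. C8-C2 breaks and C2-O3 forms. The formyl group therefore moves from carbon to oxygen across C9, and the reacting atoms C2, C8, C9 and O3 make a ring of four atoms at the transition state. In the drawing, C9-C8 rises to a double bond and C9-O3 drops to a single bond, so C8 ends as the middle carbon of a cumulated pair of double bonds.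

Now the reasoning from the structures alone. The forecaster pictured O3 attacking the formyl carbon with a lone pair. It reasoned that this would spare the step a part of the penalty of a forbidden shift, but that the four-membered arrangement would still be costly. The forecaster judged the product to be the weaker arrangement, since the reactant was thought to profit from conjugation of the vinyl group with both carbonyl groups. It reasoned that such an unfavourable balance should push the transition state toward the product side. There the breaking bond was expected to be long, and the forming bond was expected to have come a good way. The forecaster argued that, with neither solvent nor acid to help, the barrier should be large.

We turn to the geometry of the saddle point, and we take the forming bond to begin with. The optimised structure has C2-O3 at 1.64 Å at the transition state, against C2-O3 at 1.37 Å at the product end of the path. On this distance, the blind forecast of 1.85 Å for C2-O3 at the transition state came out 0.21 Å too long. The bond to the migrating carbon on the other side starts with C8-C2 at 1.49 Å at the reactant end of the path, and the saddle point shows C8-C2 at 2.12 Å at the transition state. The forecast of 2.05 Å for C8-C2 came out 0.07 Å too short, which counts as a hit. The motion across the top carries a single imaginary frequency of 551i cm-1.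

How far have the bonds come? A word on terms: by bond order is meant the Wiberg bond order in the IAO basis, by charge the IAO charge, at B3LYP-D3(BJ)/def2-SVP. In these terms C2-O3 stands at 57% of its change in bond order at the transition state, and C8-C2 stands at 68% of its change in bond order. The computed mean is our next entry on the board: on average the two forming and breaking bonds stand at 62% of their change in bond order. As to where the saddle point lies along the way, the blind forecast that the transition state would be late holds: the saddle point is late.

The energies remain, and we fix the convention before we write any: unless something else is named, an energy here is an electronic energy at ωB97M-V/def2-TZVP on geometries from B3LYP-D3(BJ)/def2-SVP in the gas phase, and a barrier is counted from the minimum at the reactant end of the path. Between the two ends of the path the calculation finds a 31.8 kcal/mol reaction energy in electronic energy between the minima at the two ends of the path at ωB97M-V/def2-TZVP//B3LYP-D3(BJ)/def2-SVP in the gas phase. For the height we write down three functionals side by side: the barrier in electronic energy above the minimum at the reactant end of the path in the gas phase, always with the saddle point and the minima on both sides as optimised at B3LYP-D3(BJ)/def2-SVP, comes to 61.5 kcal/mol at B3LYP-D3(BJ)/def2-SVP, 63.5 kcal/mol at M06-2X/def2-TZVP and 63.0 kcal/mol at ωB97M-V/def2-TZVP. For the height of the climb, the blind forecast of 50.0 kcal/mol for the barrier in electronic energy above the minimum at the reactant end of the path at ωB97M-V/def2-TZVP//B3LYP-D3(BJ)/def2-SVP in the gas phase came out 13.0 kcal/mol too low.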